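`CC(=O)OC[CH2:7][S:2][S@@:1](C(C)C)=[O:3]`

How high is the barrier of this step, and which number do I mean when I say "the barrier"?

Begin with the structures as drawn. C7 carries H7 and S2, and one methylene group links it to the oxygen of the ester group. S1 is bonded to S2 and carries O3 and the isopropyl group. The reaction is `CC(=O)OC[CH2:7][S:2][S@@:1](C(C)C)=[O:3]>>CC(=O)OC[CH:7]=[S:2].CC(C)[S:1][OH:3]`.

The step drawn here, read from left to right, is a syn elimination of a thiosulfinate over five centres, giving a thiocarbonyl compound and a sulfenic acid.

In the drawing, H7-O3 forms, while H7-C7 and S2-S1 break. C7-S2 rises to a double bond, and S1-O3 drops to a single bond. At the transition state the reacting atoms H7, C7, S2, S1 and O3 form a ring of five atoms.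

From the structures alone, what would one say? The forecaster reasoned that the sulfur-sulfur bond is weak and long, and that O3 is basic and well positioned. It expected the cyclic transition state to be reached with ease. It also expected the poor thiocarbonyl pi bond of the product to count against the step. The forecaster judged the isopropyl group a spectator. It thought the ester side chain would change matters only slightly. The forecaster reasoned that the step trades the sulfur-sulfur single bond and a carbon-hydrogen bond for a weak thiocarbonyl pi bond and an oxygen-hydrogen bond, and it concluded that the reaction would be clearly uphill.

Now to the number, and to its convention. Unless something else is named, barriers are counted from the reactant at its lowest located minimum and given in electronic energy, in the gas phase, at ωB97M-V/def2-TZVP//B3LYP-D3(BJ)/def2-SVP. On that footing the calculation has a 28.4 kcal/mol barrier at ωB97M-V/def2-TZVP//B3LYP-D3(BJ)/def2-SVP in the gas phase, in electronic energy, above the reactant at its lowest located minimum. The blind forecast of 32.0 kcal/mol for the barrier in electronic energy above the reactant at its lowest located minimum at ωB97M-V/def2-TZVP//B3LYP-D3(BJ)/def2-SVP in the gas phase turned out 3.6 kcal/mol too high.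

That is one barrier among several for the same saddle point. The first correction is zero-point energy, which brings us to a 24.7 kcal/mol barrier at ωB97M-V/def2-TZVP//B3LYP-D3(BJ)/def2-SVP in the gas phase, in electronic energy with zero-point energy, above the reactant at its lowest located minimum. Enthalpy comes next, with a 24.6 kcal/mol barrier at ωB97M-V/def2-TZVP//B3LYP-D3(BJ)/def2-SVP in the gas phase, in enthalpy, above the reactant at its lowest located minimum. The harmonic treatment then yields a 24.2 kcal/mol barrier at ωB97M-V/def2-TZVP//B3LYP-D3(BJ)/def2-SVP in the gas phase, in free energy (harmonic, 1 atm), above the reactant at its lowest located minimum. Put as a shift, going from electronic energy to free energy (harmonic, 1 atm) at B3LYP-D3(BJ)/def2-SVP in the gas phase lowers the barrier, counted from the reactant at its lowest located minimum, by 4.2 kcal/mol. With the low modes treated after Grimme, the climb comes out as a 24.6 kcal/mol barrier at ωB97M-V/def2-TZVP//B3LYP-D3(BJ)/def2-SVP in the gas phase, in free energy (low modes after Grimme, 1 atm), above the reactant at its lowest located minimum.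

The standard state of a free energy is the reference pressure or concentration assigned to each species, and for a dissolved species it is a fixed concentration. On the molar state the harmonic treatment gives a 24.2 kcal/mol barrier at ωB97M-V/def2-TZVP//B3LYP-D3(BJ)/def2-SVP in the gas phase, in free energy (harmonic, 1 M), above the reactant at its lowest located minimum. The Grimme treatment on that state gives a 24.6 kcal/mol barrier at ωB97M-V/def2-TZVP//B3LYP-D3(BJ)/def2-SVP in the gas phase, in free energy (low modes after Grimme, 1 M), above the reactant at its lowest located minimum.

One choice remains: where the count starts. The path has a minimum of its own at its reactant end, and from there the calculation has a 26.9 kcal/mol barrier at ωB97M-V/def2-TZVP//B3LYP-D3(BJ)/def2-SVP in the gas phase, in electronic energy, above the minimum at the reactant end of the path.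

Now, where does the step lead? The path has a 16.7 kcal/mol reaction energy at ωB97M-V/def2-TZVP//B3LYP-D3(BJ)/def2-SVP in the gas phase, in electronic energy, between the minima at the two ends of the path. The geometry level has a 5.5 kcal/mol reaction energy at B3LYP-D3(BJ)/def2-SVP in the gas phase, in electronic energy, between the minima at the two ends of the path. The separated species have a 25.6 kcal/mol reaction energy at ωB97M-V/def2-TZVP//B3LYP-D3(BJ)/def2-SVP in the gas phase, in electronic energy, between the separate, relaxed molecules of the two sides. The blind forecast of 14.0 kcal/mol for the reaction energy in electronic energy between the separate, relaxed molecules of the two sides at ωB97M-V/def2-TZVP//B3LYP-D3(BJ)/def2-SVP in the gas phase turned out 11.6 kcal/mol too low.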